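`COC(=O)C[N+:7](=[CH2:4])[O-:8].FC[C:6]#[CH:3]>>COC(=O)C[N:7]1[CH2:4][C:6](CF)=[CH:3][O:8]1`

`CC[N+:7](=[CH2:4])[O-:8].FC[C:6]#[CH:3]>>CC[N:7]1[CH2:4][C:6](CF)=[CH:3][O:8]1`

The two reactions drawn here belong to one class: read from left to right, each is a 1,3-dipolar cycloaddition of a nitrone to an alkyne.

The same alkyne serves in the (methoxycarbonyl)methyl member and in the ethyl member: C3 is its terminal carbon and bears hydrogen, C6 bears a fluoromethyl group, and the two are joined by a triple bond. The nitrone core is also common to both: the methylene carbon C4 is double-bonded to N7, which carries the positive formal charge and is singly bonded to O8, which carries the negative one. In each reaction two bonds form, C4-C6 and O8-C3, joining the methylene end of the nitrone to the substituted alkyne carbon and the oxygen to the terminal one. No bond breaks outright: C4-N7 drops to a single bond and C6-C3 drops to a double bond. The one group that is changed stands on N7: a methylene bearing a methyl ester in the (methoxycarbonyl)methyl member, an ethyl group in the ethyl member. N7 forms no new bond itself, and it is directly bonded to C4 and O8, the two nitrone atoms that do. Each product is a neutral five-membered ring of N7, C4, C6, C3 and O8, with the fluoromethyl group on C6 and the varied group on N7.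

The two barriers have the same kind of zero: the separated molecules; gaps of 1.0 kcal/mol or less are left uncalled; each structure is the one optimised at B3LYP-D3(BJ)/def2-SVP, whatever the level of its energy; the kind of energy and the medium stay the same throughout: electronic energy, in the gas phase. At B3LYP-D3(BJ)/def2-SVP one finds a barrier of 2.7 kcal/mol for the (methoxycarbonyl)methyl member and of 5.2 kcal/mol for the ethyl member; the gap is 2.5 kcal/mol, and the lower barrier is the (methoxycarbonyl)methyl member's. At B3LYP-D3(BJ)/def2-TZVP the barrier is 8.7 kcal/mol for the (methoxycarbonyl)methyl member and 11.0 kcal/mol for the ethyl member: the (methoxycarbonyl)methyl member has the lower barrier, by 2.3 kcal/mol. With the change of level the (methoxycarbonyl)methyl member's barrier moves by +6.0 kcal/mol and the ethyl member's by +5.8 kcal/mol: the gap (the ethyl member's barrier less the (methoxycarbonyl)methyl member's) goes from +2.5 kcal/mol to +2.3 kcal/mol and so moves by 0.2 kcal/mol. Over 266 counted pairs, made of 274 reactions of this class, barriers move by 4.9 kcal/mol in the median, gaps by 0.4 kcal/mol, each taken without its sign; in eight of ten pairs the gap moves by 0.8 kcal/mol at most; of the 183 pairs whose gap is called at B3LYP-D3(BJ)/def2-SVP, the order at B3LYP-D3(BJ)/def2-TZVP is the same in 165, the reverse in none and too close to call in 18; this pair is one of those counted. Should a further pair of this class come up, what the gap is at B3LYP-D3(BJ)/def2-SVP serves as the estimate at B3LYP-D3(BJ)/def2-TZVP, and eight of ten stay within 0.8 kcal/mol of that; the barriers themselves move at least twice as far: 4.9 kcal/mol in the median against 0.4 kcal/mol; the 0.8 kcal/mol comes from the spread of the gaps' moves and says nothing of the error of either level. Worked on this pair: a move of 0.2 kcal/mol, within the allowance of 0.8 kcal/mol; the (methoxycarbonyl)methyl member has the lower barrier at B3LYP-D3(BJ)/def2-SVP and at B3LYP-D3(BJ)/def2-TZVP alike: the order holds.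

How often such an estimate holds was counted on some computed cases of the class; for further cases it may hold less often.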